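The forecaster could see the two drawn structures, the list of bonds that change, and the level and medium of the calculation; it could see no energy, no length and no bond order. The reactant is `C/[C:7](O)=[C:2](\N)[C:8](=[O:3])[NH:6]C` and the product is `C[C:7](O)([C:2](N)=[C:8]=[O:3])[NH:6]C`. In the reactant the nitrogen N6 carries a methyl group and is bonded to the carbonyl carbon C8. C8 is bonded to C2, which bears an amino group, and C2 is doubly bonded to C7, which bears a methyl and a hydroxyl group. In the product N6 stands on C7. N6-C7 forms and N6-C8 breaks in the same step. C2-C7 drops to a single bond, and C8-C2 rises to a double bond. The four atoms N6, C8, C2 and C7 make up the ring of the transition state.

The forecaster reasoned that the migrating nitrogen would have to be bonded partly to both carbons in a tight ring of four atoms. It reasoned that the delocalization of the amide and of the conjugated chain from the amino and hydroxyl groups to the carbonyl group would be lost along the path, though it was mistaken to include the amino group, which is only cross-conjugated with the carbonyl group. The forecaster judged the cumulated unit of the product to be costly, so the step was expected to run against the energy. The forecaster inferred that the transition state should therefore look like the product, with the bond from nitrogen to C8 expected to be stretched and the new bond to C7 expected to be advanced. The forecaster argued that shifts of a heteroatom through such a four-centre arrangement should carry very high barriers. It thought that the hydroxyl and amino groups would make C7 a poor site for the attacking nitrogen, which should add to the cost.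

The geometry comes before the energy. The saddle point found by the calculation has a single imaginary frequency of 339i cm-1 and shows lengths of 2.09 Å for N6-C7 and 1.52 Å for N6-C8 at the transition state. For reference, the calculation gives N6-C8 measuring 1.43 Å at the reactant end of the path and N6-C7 measuring 1.47 Å at the product end of the path. For the electronic side a convention is needed: bond orders are Wiberg bond orders in the IAO basis and charges are IAO charges, at B3LYP-D3(BJ)/def2-SVP. The calculation gives a bond order of 0.38 for N6-C7 at the transition state and a bond order of 0.84 for N6-C8. Expressed as progress, N6-C7 has made 39% of its change in bond order, and N6-C8 has made 19% of its change in bond order. In the mode that carries the system over the saddle point, of the stretching of the two forming and breaking bonds in the imaginary mode, N6-C7 makes up 96%.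

For the energies, what follows is electronic energy at ωB97M-V/def2-TZVP on geometries from B3LYP-D3(BJ)/def2-SVP in the gas phase wherever nothing else is named, with each barrier counted from the minimum at the reactant end of the path. The calculation gives a 48.7 kcal/mol barrier in electronic energy above the minimum at the reactant end of the path at ωB97M-V/def2-TZVP//B3LYP-D3(BJ)/def2-SVP in the gas phase. Across the whole step it gives a reaction energy of 27.0 kcal/mol in electronic energy between the minima at the two ends of the path at ωB97M-V/def2-TZVP//B3LYP-D3(BJ)/def2-SVP in the gas phase.

The verdicts are taken item by item. On the barrier: the blind forecast of 50.0 kcal/mol for the barrier in electronic energy above the minimum at the reactant end of the path at ωB97M-V/def2-TZVP//B3LYP-D3(BJ)/def2-SVP in the gas phase came out 1.3 kcal/mol too high, which counts as a hit. On the place of the transition state along the path: the blind forecast that the transition state would be late does not hold: the transition state is early. On the forming bond: the blind forecast of 1.72 Å for N6-C7 at the transition state came out 0.37 Å too short. On the breaking bond: the forecast of 1.85 Å for N6-C8 came out 0.33 Å too long.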